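`[Pd+:5]([c:3]1nccn2c(-c3nc(ncc3)SC)c(nc21)-c1ccc(cc1)F)(<-[P:6](C(C)(C)C)(C(C)(C)C)C)<-[OH:1][B-:2]1([c:4]2ccc(F)cc2)OCCO1`

Next to Pd5 sit the fused imidazopyrazine through C3 and the hydroxyl oxygen O1, which also holds boron B2. Here is the step to work through: `[Pd+:5]([c:3]1nccn2c(-c3nc(ncc3)SC)c(nc21)-c1ccc(cc1)F)(<-[P:6](C(C)(C)C)(C(C)(C)C)C)<-[OH:1][B-:2]1([c:4]2ccc(F)cc2)OCCO1>>[Pd:5](<-[P:6](C(C)(C)C)(C)C(C)(C)C)([c:3]1nccn2c1nc(c2-c1nc(ncc1)SC)-c1ccc(F)cc1)([c:4]1ccc(cc1)F)<-[OH:1][B:2]1OCCO1`

What happens here is an aryl transfer from boron to palladium (a transmetalation). On the boron side, B2 carries O1, the fluorophenyl carbon C4 and the oxygens of a glycol ring. The neural network potential OrbMol v2 yielded the geometries and energies. Pd5 carries di-tert-butylmethylphosphine through P6. The drawing leaves it out, but C4 bridges B2 and Pd5 from the start. This is one step of the cycle, from a complex treated as formed.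

The forecaster read Pd5 as a cationic, square-planar centre with C4 already leaning into the fourth site, opposite P6, and concluded that no ligand had to leave. B2 looked tetrahedral and electron-rich, which made the C4-B2 bond seem weak and nucleophilic, while the glycol oxygens offered boron a good planar end state and the O1 link held it near the metal. The cationic metal was thought to pull hard on the pi cloud of the aryl group, with charge attraction inside the zwitterion-like start helping the transfer. The main cost, in the forecaster's view, lay in tilting the aryl ring so that C4 moved from pointing at B2 to bridging both centres, with the tert-butyl groups on P6 mistakenly thought to crowd that site, which lies on the far side of Pd5 from the phosphine. Contact already stabilised the start, so the forecaster settled on a moderate barrier. The saddle was pictured as a bridged arrangement, roughly midway but somewhat early given the favourable drive, with the forming bond still longer than a finished one and the breaking bond only partly stretched.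

Time to check all that against the calculation. The potential aims to copy ωB97M-V in def2-TZVPD. The bond Pd5-C4 is completed, and C4-B2 is lost. Values are gas-phase electronic energy, measured from the starting form. The climb from there takes an 11.3 kcal/mol barrier. The barrier rests on one initial conformer. The forecast of 11.0 kcal/mol for the barrier came out 0.3 kcal/mol too low. The end minus the start comes to -0.7 kcal/mol, and the two count as level.

Next comes the geometry, worth going through atom by atom. At the saddle point the four atoms on Pd5 pair off, C4 across from P6 and O1 across from C3. At the saddle point the angle C3-Pd5-O1 comes to 168°; it is 172° in the first minimum and 172° in the second minimum. On the forming side, in the first minimum Pd5-C4 is 2.34 Å, at the saddle point 2.15 Å, in the second minimum 2.05 Å. The guess for the forming bond at the saddle point, 2.27 Å, was 0.12 Å too long. The angle C4-Pd5-O1 is 69° in the first minimum, 80° at the saddle point and 89° in the second minimum. Over at the oxygen link, Pd5-O1 is 2.13 Å in the first minimum and 2.17 Å in the transition state, and B2-O1 goes from 1.55 Å in the first minimum to 1.46 Å at the transition state and to 1.39 Å in the second minimum. On the departing side, C4-B2 passes from 1.64 Å in the first minimum to 2.02 Å at the saddle. The guess for the breaking bond at the saddle point, 1.84 Å, lay 0.18 Å too short.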